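Which bonds change in the step `C[C:1](C)=[N+:4](c1cc(F)cc(F)c1)[BH3-:5]>>C[CH:1](C)[N:4](c1cc(F)cc(F)c1)[BH2:5]`, between which atoms, and what does its barrier say for a further step of the same class? C1 carries two methyl groups and stands in a double bond to N4. N4 bears a phenyl ring with a fluorine at each meta position, and its third neighbour is B5, a boron with three hydrogens, H5 among them. The step drawn here, read from left to right, is a hydride shift from boron to carbon in the Lewis adduct of a borane and an imine. The step starts from the Lewis adduct of the borane and the imine, and the B-N bond stays; the saddle point and the path are computed here for that adduct alone, in the gas phase.

The reactant `[BH3-:5][N+:4](=[C:1](C)C)c1cc(F)cc(F)c1` has a formal positive charge on N4 and a formal negative charge on B5. B5 and C1 are both neighbours of N4, and H5 is the atom that changes partner between them. H5 passes from B5 to C1: B5-H5 breaks and H5-C1 forms. C1-N4 drops to a single bond. In the product `[BH2:5][N:4](c1cc(F)cc(F)c1)[CH:1](C)C`, C1 holds two methyl groups and the former H5, an isopropyl group on N4. B5 has two hydrogens and three bonds in all. Neither N4 nor B5 carries a formal charge there.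

The geometries are those optimised in the gas phase, and a solvent model enters by single-point energies on them; barriers are told in electronic energy, at B3LYP-D3(BJ)/def2-SVP; a barrier is counted from the reactant at its lowest located minimum. This step's barrier is 24.7 kcal/mol in the gas phase and 27.5 kcal/mol in a conductor-like polarizable continuum model of acetonitrile: a change of +2.8 kcal/mol. Across the 108 steps counted in this class, the shift of the barrier has +2.7 kcal/mol as its median and +1.9 kcal/mol to +3.3 kcal/mol as the span of eight in ten; this step is one of the counted; it lies within that span. Where a further step of this class comes in, the barrier in the conductor-like model of acetonitrile is estimated as the one in the gas phase plus 2.7 kcal/mol, plus or minus 0.8 kcal/mol (so far does the span reach from its median); the margin takes up the spread of the shift: how near a continuum model comes to a real solvent is another matter. On the present step 24.7 kcal/mol plus 2.7 kcal/mol comes out at 27.4 kcal/mol, beside 27.5 kcal/mol computed in the conductor-like model of acetonitrile; the gap, 0.1 kcal/mol, lies inside the margin; had nothing been added, 2.8 kcal/mol would lie between the two.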